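The question is which way round `[N-]=[N+]=O` adds across the carbon-carbon double bond of `C/C=C/C(=O)OCC`, and how high the barrier is each way.

The labelled reaction is `[N-:6]=[N+:7]=[O:5].CCOC(=O)/[CH:8]=[CH:3]/C>>CCOC(=O)[C@H:8]1[O:5][N:7]=[N:6][C@@H:3]1C`. On the alkene, C8 carries the ethoxycarbonyl group and C3 carries the methyl group, and each of these two carbons also bears one hydrogen. The two groups stand trans across the double bond as drawn. The other partner is a chain of three atoms: N6 at one end with a formal negative charge, N7 in the middle with a formal positive charge, and O5 at the other end, doubly bonded to N7. Neither end of the chain carries any further group.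

Both ends of the chain must bond to the two alkene carbons, and this can happen in two ways. Each way closes a ring of five atoms. In the ethoxycarbonyl-bearing carbon at oxygen path, O5-C8 and N6-C3 form and give `CCOC(=O)[C@H:8]1[O:5][N:7]=[N:6][C@@H:3]1C`. In the ethoxycarbonyl-bearing carbon at nitrogen path, O5-C3 and N6-C8 form and give `CCOC(=O)[C@@H:8]1[N:6]=[N:7][O:5][C@H:3]1C`. On both paths the bond between C8 and C3 drops to a single bond, and O5-N7 drops to a single bond. The fork comes down to one point of the drawing: which alkene carbon ends up on oxygen and which on nitrogen.

The forecaster reasoned that N6 would be the nucleophilic end of the chain and that O5 would be the electrophilic end, a premise that is probably mistaken, since in nitrous oxide the oxygen is usually the nucleophilic end and the terminal nitrogen the electrophilic one. It reasoned that the ester group would give C3 the largest coefficient in the empty orbital of the alkene. The forecaster thought that the filled orbital of the chain and the empty orbital of the alkene would be the dominant interaction. From its premise about the ends of the chain, the forecaster judged that N6 to C3 with O5 to C8 would be the best match. It judged that the opposite pairing would be mismatched. The forecaster expected that the ethoxycarbonyl-bearing carbon at oxygen path would have the lower barrier by a clear margin.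

Here the level is ωB97M-V/def2-TZVP//B3LYP-D3(BJ)/def2-SVP in the gas phase, energies are told in electronic energy and a barrier is measured from the separated molecules, save where something else is named. The blind forecast that the ethoxycarbonyl-bearing carbon at oxygen path would have the lower barrier does not hold: the barrier in electronic energy above the separated molecules at ωB97M-V/def2-TZVP//B3LYP-D3(BJ)/def2-SVP in the gas phase on the ethoxycarbonyl-bearing carbon at oxygen path, 29.9 kcal/mol, is higher than that on the ethoxycarbonyl-bearing carbon at nitrogen path, 27.8 kcal/mol. As to the size of the gap, the blind forecast of 2.5 kcal/mol for the gap by which the ethoxycarbonyl-bearing carbon at oxygen path would lie below the other, both barriers taken in electronic energy above the separated molecules at ωB97M-V/def2-TZVP//B3LYP-D3(BJ)/def2-SVP in the gas phase, came out 4.6 kcal/mol too large. In the calculation, the ethoxycarbonyl-bearing carbon at nitrogen path is favoured over the ethoxycarbonyl-bearing carbon at oxygen path, of the paths computed, and the barrier in electronic energy above the separated molecules at ωB97M-V/def2-TZVP//B3LYP-D3(BJ)/def2-SVP in the gas phase of the ethoxycarbonyl-bearing carbon at nitrogen path lies 2.1 kcal/mol below that of the ethoxycarbonyl-bearing carbon at oxygen path.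

Next come the two saddle points. In each the reacting atoms form a ring of five atoms, s-cis at the carbonyl group on C8. For how far each bond has come, bond orders are Wiberg bond orders in the IAO basis, at B3LYP-D3(BJ)/def2-SVP. The optimised structure of one saddle point has O5-C8 at 2.10 Å and N6-C3 at 1.92 Å at the transition state of the ethoxycarbonyl-bearing carbon at oxygen path. O5-C8 has made 35% of its change in bond order, and N6-C3 has made 50% of its change in bond order. Its rival shows O5-C3 at 2.01 Å and N6-C8 at 2.05 Å at the transition state of the ethoxycarbonyl-bearing carbon at nitrogen path. O5-C3 has made 41% of its change in bond order, and N6-C8 has made 44% of its change in bond order. The transition state is central in both paths.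

What do the two products come to, measured from the starting molecules? The reaction energy in electronic energy between the separate, relaxed molecules of the two sides at ωB97M-V/def2-TZVP//B3LYP-D3(BJ)/def2-SVP in the gas phase on the ethoxycarbonyl-bearing carbon at oxygen path, -7.7 kcal/mol, and that on the ethoxycarbonyl-bearing carbon at nitrogen path, -8.1 kcal/mol, are about the same.

And the barriers at the level used for the geometries? The barrier in electronic energy above the separated molecules at B3LYP-D3(BJ)/def2-SVP in the gas phase on the ethoxycarbonyl-bearing carbon at nitrogen path, 23.3 kcal/mol, is lower than that on the ethoxycarbonyl-bearing carbon at oxygen path, 24.8 kcal/mol.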